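What happens in `COC(=O)C[N+:1](=[CH2:4])[O-:3].C1[CH:2]=[CH:5]1>>COC(=O)C[N:1]1[CH2:4][C@H:2]2C[C@H:5]2[O:3]1`, and how high is the barrier for it?

Start with the bonds. Two bonds have to be made, C4-C2 and O3-C5. Nothing breaks outright: C4-N1 drops to a single bond, and C2-C5 drops to a single bond. N1-O3 is drawn as a single bond on both sides of the arrow.

Now look at each partner. On the left stands `[CH2:4]=[N+:1]([O-:3])CC(=O)OC`, a nitrone. Its carbon C4 is a methylene end, doubly bonded to N1. N1 carries the formal positive charge, and O3, singly bonded to N1, carries the formal negative one. The remaining substituent on N1 is a methylene leading to the methyl ester, and that chain stays as it is through the reaction. So C4, N1 and O3 make a chain of three atoms whose two ends are C4 and O3. The other partner, `[CH:5]1=[CH:2]C1`, is cyclopropene: a three-membered ring with the double bond C2-C5 and one unlabelled methylene. C2 and C5 each carry one hydrogen, and they are alike as drawn.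

Put the two partners end to end. C4 joins C2 and O3 joins C5, so a five-membered ring closes through N1, C4, C2, C5 and O3. In the product, `COC(=O)C[N:1]1[CH2:4][C@H:2]2C[C@H:5]2[O:3]1`, the formal charges are gone. The three-membered ring stays, and it shares C2-C5 with the five-membered ring. C2 and C5 are stereocentres as drawn.

The calculation has all these changes in the same step, through one saddle point. That saddle point is endo, and the reacting atoms form a ring of five atoms at it.

No structure was relaxed in a solvent: each number there rests on single points at the gas-phase geometries and is set against the gas phase; energies are electronic, at B3LYP-D3(BJ)/def2-SVP, the barrier counted from the complex of the two partners; 0.5 kcal/mol or less counts as about the same. The calculation gives a barrier of 6.2 kcal/mol in the gas phase. Acetonitrile raises the barrier by 1.1 kcal/mol in the conductor-like model and raises it by 1.0 kcal/mol in SMD. Toluene raises the barrier by 0.6 kcal/mol in the conductor-like model and raises it by 0.6 kcal/mol in SMD. Between the two solvents in the conductor-like model the barrier differs by 0.5 kcal/mol, which counts as about the same. The charges are IAO charges. The labelled atoms are, as drawn, N1, O3 and C4 of the nitrone and C2 and C5 of the cyclopropene ring; at them C4-C2 and O3-C5 form, and C4-N1 and C2-C5 drop to a single bond. Signs aside, the labelled atoms bear 0.18 e less charge at the transition state than at the reactant end of the path. In every 100 steps computed alike whose labelled atoms bear over 0.10 e less charge, signs aside, at the transition state, acetonitrile in the conductor-like model lowers the barrier in 31, raises it in 33 and leaves it about the same in 36: this step belongs to the 33 with the higher barrier; in SMD acetonitrile raises this step's barrier.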